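In `Cl[C:3]#[N+:4][O-:5]` a chlorine atom sits on C3, and C3 is joined by a triple bond to N4; N4 bears a formal positive charge and carries O5, which bears a formal negative charge. In `CC(C)(C)C(=O)[CH:6]=[CH2:7]` the double bond C6-C7 has a carbonyl group on C6, and the carbonyl carbon bears a tert-butyl group on its other side. C6 also carries one hydrogen, and C7 is a methylene end with two hydrogens. Neither reactant contains a ring. The product as drawn is `CC(C)(C)C(=O)[C@@H:6]1[O:5][N:4]=[C:3](Cl)[CH2:7]1`. The step drawn here, read from left to right, is a 1,3-dipolar cycloaddition of a nitrile oxide to an alkene.

Two bonds form in this step, and each joins an end of one molecule to an end of the other. C3-C7 is a new carbon-carbon bond between the chlorine-bearing carbon and the methylene end. O5-C6 is a new carbon-oxygen bond between the negatively charged oxygen and the carbon that carries the carbonyl group. C3-N4 drops to a double bond. C7-C6 drops to a single bond. The chlorine atom, the carbonyl group and the tert-butyl group take part in none of these bond changes.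

The product is a neutral five-membered heterocycle. In it C3 bears the chlorine and a double bond to N4, C7 is a ring methylene between C3 and C6, O5 links N4 to C6, and C6 is a stereocentre bearing one hydrogen and the carbonyl group.

Barriers from the complex of the two partners, in electronic energy, in the gas phase, on geometries optimised at B3LYP-D3(BJ)/def2-SVP. Counted from the separated molecules this step's barrier at B3LYP-D3(BJ)/def2-SVP is 0.0 kcal/mol: the two first bind to a complex 7.7 kcal/mol below them, and it is from that complex that the climb to the saddle point starts; so the barriers here count from it. Keep basis-set superposition in mind: with a double-zeta basis, partners that sit close use each other's basis functions, so the complex and the saddle point both come out a few kcal/mol too low relative to the separated molecules. This step's barrier is 7.7 kcal/mol at B3LYP-D3(BJ)/def2-SVP and 10.7 kcal/mol at ωB97M-V/def2-TZVP: it moves by +3.0 kcal/mol. Over 1,474 steps of the class, computed alike, that change has a median of +2.7 kcal/mol; its middle eight tenths run from +1.7 kcal/mol to +3.5 kcal/mol: this step lies inside that span. Add the class's median to a barrier at B3LYP-D3(BJ)/def2-SVP: in eight of ten or more of these steps the sum lay within 1.0 kcal/mol of the barrier at ωB97M-V/def2-TZVP; on a next step of the class allow for as much. For this step the sum is 10.4 kcal/mol and the barrier at ωB97M-V/def2-TZVP 10.7 kcal/mol: 0.3 kcal/mol apart, within the allowance; without the median added the miss is 3.0 kcal/mol; this step is itself among the 1,474 steps counted.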